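Start with what the forecaster could see, and with what it could not. It had the structures, the bonds that change, the level and the medium in front of it, and it had no number from the calculation. You stand in the same place now, so look at the step as drawn: `C[N:6]1[C:8](=[O:5])[C:4](=O)[C:3](CC#N)=[C:9]1C(F)(F)F>>C/[N:6]=[C:9](\C(F)(F)F)[C:3](CC#N)=[C:4]=O.[C-:8]#[O+:5]`. As drawn, from left to right, this step is a loss of carbon monoxide from a pyrrole-2,3-dione to an imidoylketene.

Read the structures slowly. The reactant is a five-membered ring. Its atoms, going round, are N6, C8, C4, C3 and C9. N6 carries a methyl group, C3 a cyanomethyl group and C9 a trifluoromethyl group. C8 sits between N6 and C4 and carries O5, and C4 carries a carbonyl oxygen of its own. Two bonds break, N6-C8 and C8-C4, and C8 leaves with O5 as carbon monoxide. In the open fragment, N6-C9 rises to a double bond, C4-C3 rises to a double bond and C3-C9 drops to a single bond, while in the carbon monoxide C8-O5 rises to a triple bond.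

What would you conclude from that alone? The forecaster reasoned that C8-C4 joins two carbonyl carbons and should be the weak link of the ring. It expected that bond to be elongated at the transition state but not fully broken. The forecaster judged N6-C8 to be an amide bond and expected it to be only modestly stretched. From that uneven pair the forecaster inferred a centrally placed transition state. The forecaster reasoned that such a ring should lose carbon monoxide on heating but stay intact at room temperature, and that this would point to the height of the barrier.

Now turn to the calculation. The path has a single stage, and its saddle point has a single imaginary frequency of 201i cm-1. How long are the two bonds there? Take the nitrogen side of C8 to begin with: the optimised structures have N6-C8 at 1.40 Å at the reactant end of the path and N6-C8 at 2.18 Å at the transition state. The forecast of 1.62 Å for N6-C8 turned out 0.56 Å too short. On the carbon side of C8, you find C8-C4 at 1.56 Å at the reactant end of the path and C8-C4 at 2.30 Å at the transition state. The forecast of 2.05 Å for C8-C4 turned out 0.25 Å too short.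

Lengths are one measure, and bonding is another. Charges are IAO charges and bond orders are Wiberg bond orders in the IAO basis, at B3LYP-D3(BJ)/def2-SVP. What do the atoms of the breaking bonds carry? The atom C8 has 0.38 e on C8 at the reactant end of the path and 0.18 e on C8 at the transition state. For C4 you read 0.31 e on C4 at the reactant end of the path and 0.45 e on C4 at the transition state, and for N6 you read -0.15 e on N6 at the reactant end of the path and -0.21 e on N6 at the transition state.

Next, the bond orders at the saddle point. The bond order of N6-C8 at the transition state, 0.25, and that of C8-C4, 0.21, are about the same. Around the ring fragment, the calculation has an N6-C9 bond order of 1.75 at the transition state, a C4-C3 bond order of 1.48 and a C3-C9 bond order of 1.12. The departing unit shows a C8-O5 bond order of 2.37. How is the motion shared? N6-C8 makes up 37% of the stretching of the two breaking bonds in the imaginary mode, and C8-C4 makes up 63% of the stretching of the two breaking bonds in the imaginary mode.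

How far along is the path at this point? N6-C8 has covered 79% of the way to its product bond order at the transition state, and C8-C4 has covered 76% of the way to its product bond order. On average the two breaking bonds stand at 77% of their change in bond order. The blind forecast that the transition state would be central does not hold: this is a late transition state.

That leaves the energy. Here the level is ωB97M-V/def2-TZVP//B3LYP-D3(BJ)/def2-SVP in the gas phase, energies are told in electronic energy and a barrier is measured from the minimum at the reactant end of the path, save where something else is named. Across the whole step, the calculation comes to a 32.3 kcal/mol reaction energy between the minima at the two ends of the path, in electronic energy at ωB97M-V/def2-TZVP//B3LYP-D3(BJ)/def2-SVP in the gas phase.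

What does a surrounding continuum do to the barrier? At B3LYP-D3(BJ)/def2-SVP, in electronic energy, the SMD (solvation model based on density) continuum model of acetonitrile in place of the gas phase raises the barrier, counted from the reactant at its lowest located minimum, by 5.7 kcal/mol. At B3LYP-D3(BJ)/def2-SVP, in electronic energy, the SMD (solvation model based on density) continuum model of toluene in place of the gas phase raises the barrier, counted from the reactant at its lowest located minimum, by 3.9 kcal/mol.

And the climb itself, across five levels? On the geometries optimised at B3LYP-D3(BJ)/def2-SVP, the saddle point's and those of the minima on both sides, the barrier in electronic energy above the minimum at the reactant end of the path in the gas phase comes to 50.2 kcal/mol at B3LYP-D3(BJ)/def2-SVP, 47.5 kcal/mol at B3LYP-D3(BJ)/6-31G(d), 44.8 kcal/mol at B3LYP-D3(BJ)/def2-TZVP, 46.1 kcal/mol at M06-2X/6-311+G(d,p) and 47.2 kcal/mol at ωB97M-V/def2-TZVP. The blind forecast of 36.0 kcal/mol for the barrier in electronic energy above the minimum at the reactant end of the path at ωB97M-V/def2-TZVP//B3LYP-D3(BJ)/def2-SVP in the gas phase turned out 11.2 kcal/mol too low.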